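When somebody quotes the barrier of this step, which number do they mean?

Let us take the bonds of `C[Se:5]c1ncco1.CC(C)[C:4](=[O:7])[O:3][OH:1]>>C[Se@:5](c1ncco1)=[O:1].CC(C)[C:4]([OH:7])=[O:3]` one by one: two form, Se5-O1 and H1-O7, and two break, O1-H1 and O1-O3. O1 passes from the peracid to selenium, and H1 passes from O1 to O7. In the drawing, O3-C4 rises to a double bond and C4-O7 drops to a single bond. The methyl group and the five-membered ring stay on Se5, and the isopropyl group stays on C4.

As drawn, from left to right, this step is an oxidation of a selenide to the selenoxide by a peracid.

This path has a single saddle point, yet your question opens into several others. How high does that saddle point stand above its starting complex? What becomes of the height when the kind of energy changes? Where does it go on the same geometries at other levels? And what does a surrounding medium do to it?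

We need a convention before any value: unless something else is named, an energy here is an electronic energy at ωB97M-V/def2-TZVP on geometries from B3LYP-D3(BJ)/def2-SVP in the gas phase and a barrier is counted from the complex of the two partners. On that footing, the calculation places the saddle point at a barrier of 24.8 kcal/mol above the complex of the two partners, in electronic energy at ωB97M-V/def2-TZVP//B3LYP-D3(BJ)/def2-SVP in the gas phase.

Now walk through the kinds of energy, one at a time. With vibrations counted at their zero point, the step has a barrier of 23.5 kcal/mol above the complex of the two partners, in electronic energy with zero-point energy at ωB97M-V/def2-TZVP//B3LYP-D3(BJ)/def2-SVP in the gas phase.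

The next quantity is the heat taken up at constant pressure in passing from the starting minimum to the saddle point. For this step the computed value is a barrier of 23.1 kcal/mol above the complex of the two partners, in enthalpy at ωB97M-V/def2-TZVP//B3LYP-D3(BJ)/def2-SVP in the gas phase.

Free energy is the next kind, and the step shows a barrier of 23.6 kcal/mol above the complex of the two partners, in free energy (harmonic, 1 atm) at ωB97M-V/def2-TZVP//B3LYP-D3(BJ)/def2-SVP in the gas phase. Treating the low modes differently gives a barrier of 23.7 kcal/mol above the complex of the two partners, in free energy (low modes after Grimme, 1 atm) at ωB97M-V/def2-TZVP//B3LYP-D3(BJ)/def2-SVP in the gas phase. The standard state is the remaining choice. The harmonic treatment then gives a barrier of 23.6 kcal/mol above the complex of the two partners, in free energy (harmonic, 1 M) at ωB97M-V/def2-TZVP//B3LYP-D3(BJ)/def2-SVP in the gas phase. The treatment of the low modes gives a barrier of 23.7 kcal/mol above the complex of the two partners, in free energy (low modes after Grimme, 1 M) at ωB97M-V/def2-TZVP//B3LYP-D3(BJ)/def2-SVP in the gas phase.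

Next, hold the structures still and change the method that evaluates them: with the saddle point and the minima on both sides kept as optimised at B3LYP-D3(BJ)/def2-SVP, the barrier in electronic energy above the complex of the two partners in the gas phase comes to 16.4 kcal/mol at B3LYP-D3(BJ)/def2-SVP, 12.7 kcal/mol at B3LYP-D3(BJ)/def2-TZVP, 26.1 kcal/mol at ωB97X-D/def2-SVP and 24.8 kcal/mol at ωB97M-V/def2-TZVP. Two of those values can also be read as shifts against the level of the geometries. Going from B3LYP-D3(BJ)/def2-SVP to B3LYP-D3(BJ)/def2-TZVP//B3LYP-D3(BJ)/def2-SVP, in electronic energy in the gas phase, lowers the barrier, counted from the complex of the two partners, by 3.7 kcal/mol. Likewise, going from B3LYP-D3(BJ)/def2-SVP to ωB97X-D/def2-SVP//B3LYP-D3(BJ)/def2-SVP, in electronic energy in the gas phase, raises the barrier, counted from the complex of the two partners, by 9.7 kcal/mol.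

Last comes the surrounding medium, with two continuum models for each of two solvents. At B3LYP-D3(BJ)/def2-SVP, in electronic energy, a conductor-like polarizable continuum model of acetonitrile in place of the gas phase lowers the barrier, counted from the complex of the two partners, by 4.4 kcal/mol. Alongside it, at B3LYP-D3(BJ)/def2-SVP, in electronic energy, the SMD (solvation model based on density) continuum model of acetonitrile in place of the gas phase lowers the barrier, counted from the complex of the two partners, by 3.7 kcal/mol. For the second solvent, at B3LYP-D3(BJ)/def2-SVP, in electronic energy, a conductor-like polarizable continuum model of toluene in place of the gas phase lowers the barrier, counted from the complex of the two partners, by 2.3 kcal/mol. Its other model completes the set: at B3LYP-D3(BJ)/def2-SVP, in electronic energy, the SMD (solvation model based on density) continuum model of toluene in place of the gas phase lowers the barrier, counted from the complex of the two partners, by 1.9 kcal/mol.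

So much for the climb; where does the step lead? The path shows a -30.3 kcal/mol reaction energy between the minima at the two ends of the path, in electronic energy at B3LYP-D3(BJ)/def2-SVP in the gas phase. It also shows a -33.3 kcal/mol reaction energy between the minima at the two ends of the path, in electronic energy at ωB97M-V/def2-TZVP//B3LYP-D3(BJ)/def2-SVP in the gas phase.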